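All the forecaster could see was the drawing: the two structures, the bonds that change, the level and the medium. What it could not see was any energy, any bond length or any bond order from the calculation.

The step as drawn is `C=C/[CH:5]=[C:3](OC(F)(F)F)\[CH:9]=[CH:7]/[CH3:1]>>C=C[CH2:5]/[C:3](OC(F)(F)F)=[CH:9]\[CH:7]=[CH2:1]`.

The step drawn here, read from left to right, is a [1,5]-sigmatropic hydrogen shift.

Read the structures from left to right. C1 is a methyl carbon at the end of the chain C1, C7, C9, C3, C5, and it carries H1. C5 carries a vinyl group, and C3 carries the trifluoromethoxy group. H1 must leave C1 and arrive on C5. In the drawing C1-C7 rises to a double bond and C9-C3 rises to a double bond, while C7-C9 drops to a single bond and C3-C5 drops to a single bond. C5 ends up as a methylene carbon between the vinyl group and the remaining diene.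

The forecaster reasoned that the product would be the less stable side. It thought the methylene at C5 would interrupt the conjugation, and it thought the new terminal alkene would carry only one substituent. The forecaster argued that the main cost of the barrier would come from sharing the hydrogen between two carbons while the chain flattened into a ring. It expected the uphill balance to add slightly to that cost. It also expected the trifluoromethoxy group to change the barrier only slightly, since C3 should carry the least charge or radical character in the moving array. For the geometry, the forecaster expected H1-C5 to be marginally shorter than H1-C1 at the transition state. It also expected the transition state to be close enough to symmetric to call it central.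

Now to the calculation. For the energies that come next, the setting, unless another is named: electronic energy, ωB97M-V/def2-TZVP//B3LYP-D3(BJ)/def2-SVP, the gas phase, with a barrier measured from the reactant at its lowest located minimum. For the step as a whole, the calculation gives a 2.7 kcal/mol reaction energy at ωB97M-V/def2-TZVP//B3LYP-D3(BJ)/def2-SVP in the gas phase, in electronic energy, between the reactant and the product, each at its lowest located minimum. The climb comes out as a barrier of 41.1 kcal/mol at ωB97M-V/def2-TZVP//B3LYP-D3(BJ)/def2-SVP in the gas phase, in electronic energy, above the reactant at its lowest located minimum. The blind forecast of 36.0 kcal/mol for the barrier in electronic energy above the reactant at its lowest located minimum at ωB97M-V/def2-TZVP//B3LYP-D3(BJ)/def2-SVP in the gas phase was 5.1 kcal/mol too low.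

Next, the two bonds to the moving hydrogen. The geometry begins from H1-C1 at 1.10 Å at the reactant end of the path. The optimised structure then has H1-C1 at 1.43 Å at the transition state. The forecast of 1.42 Å for H1-C1 was 0.01 Å too short, which counts as a hit. On the receiving carbon, the same structure has H1-C5 at 1.47 Å. The forecast of 1.39 Å for H1-C5 was 0.08 Å too short, which counts as a hit. The finished bond stands at H1-C5 at 1.10 Å at the product end of the path. H1-C5 at the transition state, 1.47 Å, is longer than H1-C1, 1.43 Å.

Lengths give one view of the hydrogen's move, and bond orders give another. The bond orders are of Wiberg's kind, in the IAO basis and the charges are IAO charges, at B3LYP-D3(BJ)/def2-SVP. The path has a single stage, and along the path H1-C1 and H1-C5 change together. The hydrogen's two partial bonds show a bond order of 0.43 for H1-C5 at the transition state and a bond order of 0.46 for H1-C1. Along the carbon chain, the same point has a bond order of 1.43 for C1-C7 and a bond order of 1.47 for C9-C3. The remaining two chain bonds stand at a bond order of 1.39 for C7-C9 and a bond order of 1.26 for C3-C5.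

The charges go atom by atom. The moving hydrogen shows 0.14 e on H1 at the reactant end of the path and 0.15 e on H1 at the transition state. The carbon it leaves shows -0.39 e on C1 at the reactant end of the path and -0.35 e on C1 at the transition state. The carbon it reaches shows -0.17 e on C5 at the reactant end of the path and -0.23 e on C5 at the transition state.

That leaves the position of the transition state on the path. H1-C5 has covered 46% of the way to its product bond order, and H1-C1 has covered 52% of the way to its product bond order. The two forming and breaking bonds have made 49% of their change in bond order on average. The blind forecast that the transition state would be central holds: the transition state is central.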